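Question: for the acyl shift `C[C:3](=O)[N:5](C)/[C:8](N)=[CH:2]\O>>C[C:3](=O)[CH:2](O)/[C:8](N)=[N:5]/C`, how high is the barrier at each level applied to the saddle point and its two minima, and how does each of the other levels stand against the level of the geometries?

Answer. Start with the groups on the reacting atoms in the reactant `C[C:3](=O)[N:5](C)/[C:8](N)=[CH:2]\O`. C3 is the carbonyl carbon of an acetyl group and carries a methyl group and the carbonyl oxygen. It is bonded to N5, which also carries a methyl group and is joined to C8. C8 bears an amino group and is drawn with a double bond to C2. C2 holds a hydroxyl group and one hydrogen. In the product `C[C:3](=O)[CH:2](O)/[C:8](N)=[N:5]/C` the acetyl group stands on C2, and N5 keeps its methyl group.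

From the two drawings the bond changes can be read directly. C3-C2 forms. N5-C3 breaks. N5-C8 rises to a double bond. C8-C2 drops to a single bond. The acetyl group thus moves from nitrogen to carbon across C8. At the saddle point the reacting atoms C3, N5, C8 and C2 form a ring of four atoms.

The saddle point and the minima on both sides were optimised at B3LYP-D3(BJ)/def2-SVP in the gas phase; every other level is a single point on those geometries. As a convention, unless something else is named, an energy here is an electronic energy at B3LYP-D3(BJ)/def2-SVP in the gas phase, and a barrier is counted from the minimum at the reactant end of the path.

What does the acetyl shift cost at each level? As for the climb to the four-membered ring, the barrier in electronic energy above the minimum at the reactant end of the path in the gas phase, always with the saddle point and the minima on both sides as optimised at B3LYP-D3(BJ)/def2-SVP, comes to 55.0 kcal/mol at B3LYP-D3(BJ)/def2-SVP, 55.0 kcal/mol at B3LYP/def2-SVP, 56.5 kcal/mol at M06-2X/def2-TZVP and 54.8 kcal/mol at ωB97M-V/def2-TZVP.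

What does each level give for the energy between the two minima? The level of the geometries yields a 6.8 kcal/mol reaction energy in electronic energy between the minima at the two ends of the path at B3LYP-D3(BJ)/def2-SVP in the gas phase. With the dispersion term left out, the result is a 6.0 kcal/mol reaction energy in electronic energy between the minima at the two ends of the path at B3LYP/def2-SVP//B3LYP-D3(BJ)/def2-SVP in the gas phase. The next level in the series yields a 3.4 kcal/mol reaction energy in electronic energy between the minima at the two ends of the path at M06-2X/def2-TZVP//B3LYP-D3(BJ)/def2-SVP in the gas phase. The fourth level yields a 1.8 kcal/mol reaction energy in electronic energy between the minima at the two ends of the path at ωB97M-V/def2-TZVP//B3LYP-D3(BJ)/def2-SVP in the gas phase.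

Which way, and by how much, does each barrier differ from that of the geometries' own level? For the dispersion term, at B3LYP-D3(BJ)/def2-SVP, in electronic energy, the D3(BJ) dispersion term moves the barrier, counted from the minimum at the reactant end of the path, by 0.0 kcal/mol, which counts as about the same. For the first of the two levels with the triple-zeta basis set, set against B3LYP-D3(BJ)/def2-SVP, M06-2X/def2-TZVP//B3LYP-D3(BJ)/def2-SVP raises the barrier, counted from the minimum at the reactant end of the path, by 1.5 kcal/mol, both in electronic energy in the gas phase. For the second of them, set against B3LYP-D3(BJ)/def2-SVP, ωB97M-V/def2-TZVP//B3LYP-D3(BJ)/def2-SVP moves the barrier, counted from the minimum at the reactant end of the path, by 0.2 kcal/mol, which counts as about the same, both in electronic energy in the gas phase.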